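`[Cl-:8].N#Cc1ccc([CH2:7][Br:4])cc1`

On seeing the structures, the forecaster thought of a substitution at a benzylic carbon. I start there too, with what is drawn. A chloride ion stands on one side. On the other stands a benzene ring that bears a cyano group and, opposite to it, a methylene group that bears bromine. That methylene carbon is C7. Cl8-C7 forms. C7-Br4 breaks. Bromide leaves as an ion.

Now the reasoning, step by step. The forecaster pictured the chloride coming in opposite the bromine. It reasoned that the ring next to C7 should spread out the partial charges as the two halogens share the carbon. The cyano group was expected to bring the climb down somewhat. Against this, the forecaster argued that chloride would be well stabilised by its surroundings. It also reasoned that the count starts from the complex, so the cost of readying the chloride for attack would be part of the climb. From these opposing pulls the forecaster concluded that the climb should be neither small nor large. For the geometry, the forecaster assumed that both bonds would be stretched by like fractions of their normal lengths. From that stretch and from its view of the two ends of the path, it expected a position in the middle of the path.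

I fix the names and move on: partner A is `[Cl-:8]`, which bears Cl8, and partner B is `N#Cc1ccc([CH2:7][Br:4])cc1`, which bears Br4 and C7.

Geometry comes next. I take the new bond. At the saddle point the optimised structure has Cl8-C7 at 2.48 Å at the transition state, and the same bond ends as Cl8-C7 at 1.85 Å at the product end of the path. On this distance, the blind forecast of 2.35 Å for Cl8-C7 at the transition state is 0.13 Å shorter than the calculated value and counts as a hit.

Then the bond to bromine. It starts as C7-Br4 at 2.01 Å at the reactant end of the path. The saddle point shows C7-Br4 at 2.63 Å at the transition state. The forecast of 2.45 Å for C7-Br4 is 0.18 Å shorter than the calculated value. How straight is the line through the carbon? I find an angle Cl8-C7-Br4 of 164° at the transition state.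

How far has each bond come? I need a convention for that: the charges are IAO charges and the bond orders are of Wiberg's kind, in the IAO basis, at B3LYP-D3(BJ)/ma-def2-SVP (with p functions on hydrogen). The computed saddle point carries a Cl8-C7 bond order of 0.35 at the transition state and a C7-Br4 bond order of 0.36. In terms of progress, Cl8-C7 stands at 37% of its change in bond order, and C7-Br4 stands at 61% of its change in bond order. Over the pair, the two forming and breaking bonds have made 49% of their change in bond order on average. As for where the saddle point lies, the blind forecast that the transition state would be central holds: this is a central transition state.

The charges go along. Chlorine begins with a charge of -0.99 e on Cl8 at the reactant end of the path and has a charge of -0.70 e on Cl8 at the transition state. Bromine begins with a charge of -0.13 e on Br4 at the reactant end of the path and has a charge of -0.68 e on Br4 at the transition state.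

Now the energies. The convention once: what follows is electronic energy at ωB97M-V/def2-TZVP on geometries from B3LYP-D3(BJ)/ma-def2-SVP (with p functions on hydrogen) in a conductor-like polarizable continuum model of acetonitrile wherever nothing else is named, with each barrier counted from the complex of the two partners; the geometries were optimised in that medium too. I look at the two ends before the top. The calculation gives a reaction energy of -5.7 kcal/mol in electronic energy between the minima at the two ends of the path at ωB97M-V/def2-TZVP//B3LYP-D3(BJ)/ma-def2-SVP (with p functions on hydrogen) in a conductor-like polarizable continuum model of acetonitrile. What does it cost to bend each partner into its shape at the top? The 0.0 kcal/mol of electronic energy to distort partner A, the 18.8 kcal/mol of electronic energy to distort partner B and the electronic interaction energy of -8.2 kcal/mol between them add up to the barrier of 10.6 kcal/mol in electronic energy above the separated molecules at B3LYP-D3(BJ)/ma-def2-SVP (with p functions on hydrogen) in a conductor-like polarizable continuum model of acetonitrile.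

That leaves the height that was asked for. The climb comes out as a barrier of 16.4 kcal/mol in electronic energy above the complex of the two partners at ωB97M-V/def2-TZVP//B3LYP-D3(BJ)/ma-def2-SVP (with p functions on hydrogen) in a conductor-like polarizable continuum model of acetonitrile. Against that value, the blind forecast of 17.0 kcal/mol for the barrier in electronic energy above the complex of the two partners at ωB97M-V/def2-TZVP//B3LYP-D3(BJ)/ma-def2-SVP (with p functions on hydrogen) in a conductor-like polarizable continuum model of acetonitrile lies 0.6 kcal/mol over the calculated value and counts as a hit.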